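`CCCC[C:2]([C@H]1O[C@H]1C(=O)N(C)C)=[O:7].[FeH2:3]<-1<-2(<-[P](CC[NH:6]2CC[P:5]1(C)C)(C)C)<-[C-]#[O+]`

Both sides of this step keep the epoxide ring, the dimethylamide group on that ring and the butyl chain on C2. Fe3 keeps H3a, and N6 keeps H6. I write the step out, an iron dihydride beside an epoxy keto amide: `CCCC[C:2]([C@H]1O[C@H]1C(=O)N(C)C)=[O:7].[FeH2:3]<-1<-2(<-[P](CC[NH:6]2CC[P:5]1(C)C)(C)C)<-[C-]#[O+]>>CCCC[C@H:2]([C@H]1O[C@H]1C(=O)N(C)C)[O-:7].[FeH+:3]<-1<-2(<-[P:5](C)(CC[NH:6]2CC[P]1(C)C)C)<-[C-]#[O+]`. Arrows in the drawing mark ligands that give both electrons of the bond. I note where my numbers come from. The source of both geometries and energies is OrbMol v2, a neural network potential. Now I read the left side. The two molecules make up a single complex at the start. At the start Fe3 holds carbon monoxide and an amine pincer with two dimethylphosphino arms. Ethylene bridges link N6 to each phosphorus, and N6 carries H6. H3b and H3a both sit on Fe3 as hydrides. C2 stands between the butyl chain and the epoxide ring, with O7 as its carbonyl oxygen.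

Which hydride moves, and where does it go? As the drawing has it, C2-H3b forms while Fe3-H3b breaks. As drawn, the step is a hydride transfer from iron to a carbonyl carbon, which gives an ion pair. O7 turns from a carbonyl oxygen into an alkoxide oxygen, and C2 ends as a stereocentre.

The drawing leaves me some questions. Which spin state do I use? The complex was taken as a singlet throughout. Does H3b part from Fe3 entirely? Though it is not drawn, at the end H3b is still held by Fe3 as well. What partner does the charged O7 find? The step ends at an ion pair, in which O7 is held by H6 on N6.

What can I say about the shape in the first minimum and in the second minimum? Bond lengths at the start and the end are left out, as too few were checked. How far has H3b travelled at the transition state? C2-H3b is 1.59 Å at the saddle point, and at the transition state Fe3-H3b stands at 1.69 Å. Has O7 reached H6 by then? O7···H6 is 1.91 Å at the transition state, and N6-H6 is 1.03 Å in the transition structure. What does the carbonyl look like there? At the transition state O7-C2 is 1.26 Å. How does the frame around the metal look? At the transition state Fe3-H3a is 1.53 Å, and Fe3-N6 is 2.06 Å in the transition state. Fe3-P5 measures 2.19 Å in the transition structure.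

Last come the energies. OrbMol v2 imitates ωB97M-V/def2-TZVPD, and a small network taught at this level on similar steps corrected its electronic energies. The electronic energies contain no zero-point energy, and a hydrogen moves in this step. The scale is gas-phase electronic energy, from the starting form. I find the path crossing a saddle point 11.8 kcal/mol above the start. One conformer and arrangement of the partners was followed, and a lower one may exist. How does the step finish? The end lies 8.3 kcal/mol above the start. From that ion pair I read an activation barrier of 3.5 kcal/mol for the way back. I keep my view on this one step. The earlier and later steps of the cycle were not calculated.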